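What can be trusted before any energy is in hand? Only the drawing: `CC(C)(C)O[C:8]1=[CH:6][C@H:2](C)[N:3]=[N:4][CH2:1]1>>CC(C)(C)O[C:8](/[CH:6]=[CH:2]\C)=[CH2:1].[N:4]#[N:3]`. The ring as drawn has six atoms. C2 carries a methyl group and a hydrogen and is bonded to N3. C1 is a methylene end and is bonded to N4. C8 carries the tert-butoxy group through its oxygen and sits next to C1. C6 bears one hydrogen and stands between C8 and C2. N3 and N4 are joined by a double bond, and C6 and C8 by the only carbon-carbon double bond of the ring.

Which bonds have to change? C2-N3 and C1-N4 break. N4-N3 rises to a triple bond, and the nitrogen pair leaves as dinitrogen. C6-C8 drops to a single bond. C2-C6 and C8-C1 each rise to a double bond. The step drawn here, read from left to right, is a retro-Diels-Alder loss of dinitrogen from a 3,6-dihydropyridazine to a diene.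

The drawing stops there. It cannot say whether these changes come as one event, how much they cost or where on the way the saddle point lies. What could a reader reason out from the structures alone?

The forecaster reasoned that there should be one transition state and no intermediate, so that the path would run in a single stage. It reasoned that the new triple bond and the conjugated diene should make the step strongly exothermic. Such a step should have an early transition state, and the forecaster pictured the energy release coming after the saddle. The forecaster argued that the azo group was already primed and that this should lower the cost of the barrier. The forecaster then guessed a figure for that barrier. On the sequence of the two breaking bonds, the forecaster argued that the methyl group would help C2 support developing radical or cationic character better than the methylene C1. It also reasoned that the tert-butoxy group should make C6 the electron-rich end, and that C2 would be the terminus most readily loosened from nitrogen. The forecaster concluded that C2-N3 would change before C1-N4.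

Each of these claims needs a number, and each number needs a yardstick. The level is B3LYP-D3(BJ)/def2-SVP in the gas phase and the energies are given in electronic energy, unless something else is named; a barrier is counted from the minimum at the reactant end of the path. Bond orders are Wiberg bond orders in the IAO basis.

The saddle point is the place to begin, because every other question hangs on it. Where on the path does it stand? The transition state lies at 32% of the stretch of the path in which the bonds change. What does the molecule look like at that spot, judged by the two bonds to nitrogen? 32% into the stretch of the path in which the bonds change, the electronic energy at B3LYP-D3(BJ)/def2-SVP in the gas phase stands at 12.5 kcal/mol above the minimum at the reactant end of the path; C2-N3 is 1.82 Å long (bond order 0.58), C1-N4 is 1.89 Å long (0.56).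

How much does it cost to reach that spot? The climb comes out as a barrier of 12.5 kcal/mol in electronic energy above the minimum at the reactant end of the path at B3LYP-D3(BJ)/def2-SVP in the gas phase. A second method gives a barrier of 16.0 kcal/mol in electronic energy above the minimum at the reactant end of the path at ωB97M-V/def2-TZVP//B3LYP-D3(BJ)/def2-SVP in the gas phase. Now the height: the blind forecast of 24.0 kcal/mol for the barrier in electronic energy above the minimum at the reactant end of the path at B3LYP-D3(BJ)/def2-SVP in the gas phase was 11.5 kcal/mol too high.

A place on the path is still only a place. What of the position of the saddle point, judged by the bonds themselves? The blind forecast that the transition state would be early does not hold: judged by how far the bond changes have come, the transition state is central.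

Do the two carbon-nitrogen bonds change together or one after the other? The same question can be put to each of them in turn. C2-N3 reaches half of its change at 39% of the stretch of the path in which the bonds change; C1-N4 reaches half of its change at 37% of that stretch. The saddle point can be asked as well: at the transition state, C1-N4 and C2-N3 are about equally far along. For the sequence, the blind forecast that C2-N3 would change before C1-N4 along the path stays open: the calculation does not settle it. The overall form of the path remains to be settled, and the forecast that the path would run in one stage holds: along the path the bonds change in one stage.

One check is left. What do C2-N3 and C1-N4 look like at the next point along the stretch in which the bonds change, and what is the energy there? 96% into the stretch of the path in which the bonds change, the electronic energy at B3LYP-D3(BJ)/def2-SVP in the gas phase stands at 17.1 kcal/mol below the minimum at the reactant end of the path; C2-N3 is 2.49 Å long (bond order 0.05), C1-N4 is 2.47 Å long (0.06). At 96% of that stretch the path is not yet at its end: the energy there lies 15.6 kcal/mol above the minimum at the product end of the path. The calculation gives a reaction energy in electronic energy between the minima at the two ends of the path at B3LYP-D3(BJ)/def2-SVP in the gas phase that comes to -32.7 kcal/mol.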